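`CC(C)[C:3]([O:7][CH2:9][CH:4]=[CH2:2])=[S:6]`

The ring in which the bonds change exists at the saddle point of this step and holds six atoms: S6, C3, O7, C9, C4 and C2. The reaction as drawn is `CC(C)[C:3]([O:7][CH2:9][CH:4]=[CH2:2])=[S:6]>>CC(C)[C:3](=[O:7])[S:6][CH2:2][CH:4]=[CH2:9]`. Without labels, the reactant is `C=CCOC(=S)C(C)C` and the product is `C=CCSC(=O)C(C)C`. As drawn, from left to right, this step is a concerted [3,3] rearrangement of an O-allylic thiono compound to the S-allylic thiolo compound.

Take the reactant from its central carbon. C3 carries an isopropyl group, a single bond to O7 and a double bond to S6. O7 carries the allyl chain through C9, a methylene carbon. C9 is bonded to C4, which bears one hydrogen, and C4 is joined by a double bond to the terminal methylene carbon C2.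

Take the product from the same carbon. C3 still carries the isopropyl group, now with a double bond to O7 and a single bond to S6. S6 carries the allyl chain, and it holds that chain through C2, the terminal carbon of the double bond in the reactant. C9 is now the terminal methylene carbon, joined to C4 by a double bond. The chain has thus been turned end for end: its two methylene ends look alike in the plain drawings, and the labels tell them apart.

The bond changes can be read from these two drawings. S6-C2 forms, a new bond from sulfur to carbon. O7-C9 breaks, and the allyl chain is lost from oxygen. C3-O7 rises to a double bond and S6-C3 drops to a single bond. C9-C4 rises to a double bond and C4-C2 drops to a single bond. At the saddle point the six reacting atoms lie roughly as in the boat form of cyclohexane, not as in its chair form.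

Of these six atoms, C3 alone bears a group other than hydrogen: the isopropyl group, whose branching carbon is bonded directly to C3 and carries two methyl groups. C9 and C2 each bear two hydrogens, C4 bears one, and O7 and S6 bear no further group. The isopropyl group stands on C3, the carbon that stays between O7 and S6 from one end of the step to the other.

Counted from the minimum at the reactant end of the path, the energies are electronic, at B3LYP-D3(BJ)/def2-SVP in the gas phase; how far a bond has come is measured by the share made of its change in Wiberg bond order from end to end of the path. This step's barrier is 27.6 kcal/mol and its reaction energy -11.6 kcal/mol. At the saddle point S6-C2 measures 2.54 Å (bond order 0.34) and O7-C9 measures 1.89 Å (bond order 0.44). The 205 steps of its class, computed alike, have a median of 42% for how far the two forming and breaking bonds have come at the saddle point, and eight of ten lie between 40% and 44%; here it is 43% on the mean: this step lies at the upper edge of that span, within a point of its end. These steps split at their median reaction energy, -11.7 kcal/mol: the more downhill half has its saddle points at a median of 41%, the other half at 43%: 2 points apart, the more downhill half the less far along, but step by step the tie is weak (a correlation of +0.47 between reaction energy and progress; under +0.50): in this class the two halves do not part clearly; this step is of the less downhill half. Beside two other classes computed alike, from the most downhill on, each with its median reaction energy and the median of how far the bonds have come at its saddle points: a gas-phase shift of a hydrogen from oxygen to silicon within the Lewis adduct of a silylene with a single water or alcohol molecule, the second half of the insertion into the O-H bond, 101 steps: -55.2 kcal/mol, 60%; this step's class, 205 steps: -11.7 kcal/mol, 42%; a 1,3-shift of a silyl group from carbon to oxygen, 171 steps: -7.8 kcal/mol, 54%. Of every 100 steps of this step's class 0 have the bond in S6-C2's place further along at the saddle point, 77 the one in O7-C9's place, and in 23 the two are level or no call can be made; in this step O7-C9 is the further along. On a next step of this step's class allow for 2 points to either side of the class's median: eight of ten or more of its steps lie within that.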